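How high is the barrier of `C[C:7]1=[CH:5][CH:6]=[C:1](c2ccco2)[CH2:10][CH2:3]1.[CH2:9]=[CH2:12]>>C[c:7]1[cH:5][cH:6][c:1](-c2ccco2)[cH:10][cH:3]1.[CH3:9][CH3:12]`? On the ring, H10 sits on C10, next to C1, which bears the furan ring. H3 sits on C3, next to C7, which bears the methyl group. Ethene offers C9 and C12, joined by a double bond. As drawn, H10-C10 and C3-H3 break, H10-C9 and H3-C12 form, and C9-C12 drops to a single bond. The step drawn here, read from left to right, is a transfer of two hydrogens from a dihydroarene to an alkene, drawn as one step.

Which kind of energy does the barrier refer to, and from which starting point is it counted? Unless something else is named, an energy here is an electronic energy at ωB97M-V/def2-TZVP on geometries from B3LYP-D3(BJ)/def2-SVP in the gas phase and a barrier is counted from the separated molecules. On this convention the saddle point has a barrier of 33.8 kcal/mol at ωB97M-V/def2-TZVP//B3LYP-D3(BJ)/def2-SVP in the gas phase, in electronic energy, above the separated molecules.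

Zero-point energy is the next kind, and there the step has a barrier of 31.3 kcal/mol at ωB97M-V/def2-TZVP//B3LYP-D3(BJ)/def2-SVP in the gas phase, in electronic energy with zero-point energy, above the separated molecules. Enthalpy comes after it, with a barrier of 30.4 kcal/mol at ωB97M-V/def2-TZVP//B3LYP-D3(BJ)/def2-SVP in the gas phase, in enthalpy, above the separated molecules. The calculation then brings a barrier of 42.2 kcal/mol at ωB97M-V/def2-TZVP//B3LYP-D3(BJ)/def2-SVP in the gas phase, in free energy (harmonic, 1 atm), above the separated molecules.

The treatment of low modes after Grimme places each vibration's entropy between that of a harmonic oscillator and that of a free rotor, closer to the rotor the softer the vibration, while zero-point energy and enthalpy stay harmonic. With this treatment the saddle point has a barrier of 42.6 kcal/mol at ωB97M-V/def2-TZVP//B3LYP-D3(BJ)/def2-SVP in the gas phase, in free energy (low modes after Grimme, 1 atm), above the separated molecules.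

The standard state is the remaining choice. For the harmonic treatment the step has a barrier of 40.3 kcal/mol at ωB97M-V/def2-TZVP//B3LYP-D3(BJ)/def2-SVP in the gas phase, in free energy (harmonic, 1 M), above the separated molecules. For the treatment after Grimme it has a barrier of 40.7 kcal/mol at ωB97M-V/def2-TZVP//B3LYP-D3(BJ)/def2-SVP in the gas phase, in free energy (low modes after Grimme, 1 M), above the separated molecules.

From where else can the count start? The two partners also form a complex. Counted from it, the step has a barrier of 37.4 kcal/mol at ωB97M-V/def2-TZVP//B3LYP-D3(BJ)/def2-SVP in the gas phase, in electronic energy, above the complex of the two partners. The same starting point, with free energy and low modes after Grimme, brings a barrier of 36.2 kcal/mol at ωB97M-V/def2-TZVP//B3LYP-D3(BJ)/def2-SVP in the gas phase, in free energy (low modes after Grimme, 1 atm), above the complex of the two partners.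

How far apart do the two starting points lie? Counted from the complex of the two partners the barrier in electronic energy at B3LYP-D3(BJ)/def2-SVP in the gas phase is 4.5 kcal/mol higher than counted from the separated molecules. One caution: in a basis of this size each partner borrows the other's basis functions once the two are close, which lowers the complex and the transition state by a few kcal/mol against the separated molecules (basis-set superposition).

The step ends with a -36.4 kcal/mol reaction energy at ωB97M-V/def2-TZVP//B3LYP-D3(BJ)/def2-SVP in the gas phase, in electronic energy, between the minima at the two ends of the path. The same path has a -38.8 kcal/mol reaction energy at B3LYP-D3(BJ)/def2-SVP in the gas phase, in electronic energy, between the minima at the two ends of the path.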